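`CC(=O)O[C:2]([CH:1]=[CH2:3])=[CH2:4].N#C[C:7]#[CH:6]>>CC(=O)O[C:2]1=[CH:1][CH2:3][C:7](C#N)=[CH:6][CH2:4]1`

`CC(C)(C)[C:2]([CH:1]=[CH2:3])=[CH2:4].N#C[C:7]#[CH:6]>>CC(C)(C)[C:2]1=[CH:1][CH2:3][C:7](C#N)=[CH:6][CH2:4]1`

Each of the two reactions drawn here, read from left to right, is a Diels-Alder reaction with an alkyne as the dienophile.

What stays the same in both reactions is the alkyne, with a hydrogen on C6 and the cyano group on C7, and the four-carbon chain of the diene, which runs C3, C1, C2, C4 and has its double bonds at the two ends, C3-C1 and C2-C4. The labels mean the same thing in both members. Two bonds form: C3-C7 joins one end of the diene to the alkyne carbon carrying the cyano group, and C4-C6 joins the other end to the alkyne carbon carrying hydrogen. No single bond breaks. C3-C1 drops to a single bond, C2-C4 drops to a single bond, C7-C6 drops to a double bond, and C1-C2 rises to a double bond. The one group that changes stands on C2: an acetoxy group, bound through its oxygen, in the acetoxy member, and a tert-butyl group, bound through its central carbon, in the tert-butyl member. C2 takes on no new neighbour; the group sits on it, next to C4, an atom that does. Each product is a six-membered ring running C2, C1, C3, C7, C6, C4, with double bonds at C1-C2 and C7-C6, methylene carbons at C3 and C4, and the cyano group and the changed group across the ring from each other.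

Every barrier below is computed at B3LYP-D3(BJ)/def2-SVP in the gas phase; each structure is optimised at B3LYP-D3(BJ)/def2-SVP, and the harmonic frequencies are computed on it at the same level; at 1.0 kcal/mol or less a gap counts as too close to call; the zero of both barriers is the separated molecules; the zero-point-corrected energy is the electronic energy plus the zero-point energy of the harmonic vibrations.

In electronic energy, the acetoxy member has a barrier of 12.4 kcal/mol and the tert-butyl member one of 10.3 kcal/mol, a gap of 2.1 kcal/mol with the tert-butyl member as the lower.

In the zero-point-corrected energy the calculation gives 13.1 kcal/mol for the acetoxy member and 11.4 kcal/mol for the tert-butyl member: the two lie 1.7 kcal/mol apart, and the tert-butyl member has the lower barrier.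

With the change of the kind of energy the acetoxy member's barrier moves by +0.7 kcal/mol and the tert-butyl member's by +1.1 kcal/mol; the gap between the two, counted as the tert-butyl member's barrier less the acetoxy member's, changes from -2.1 kcal/mol to -1.7 kcal/mol, by 0.4 kcal/mol.

Over 97 counted pairs, made of 133 reactions of this class, a barrier's move has a median size of 1.1 kcal/mol, a gap's move one of 0.1 kcal/mol, and eight of ten gaps move by no more than 0.3 kcal/mol; among the 62 pairs with a called gap in electronic energy the order is the same in the zero-point-corrected energy for 61, the other way round for none and too close to call for 1; this pair is one of those counted.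

Where a further pair of the class comes in, the gap in the zero-point-corrected energy is estimated as the gap in electronic energy, plus or minus 0.3 kcal/mol in eight cases of ten; the barriers themselves move at least twice as far: 1.1 kcal/mol in the median against 0.1 kcal/mol; none of these numbers says how accurate the harmonic treatment is.

This pair's own move of the gap, 0.4 kcal/mol, lies beyond the 0.3 kcal/mol that covers eight cases of ten; the pair's order holds: the tert-butyl member has the lower barrier in electronic energy and in the zero-point-corrected energy.

How often such an estimate holds was counted on some computed cases of the class; for further cases it may hold less often.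

Outside that comparison, on the same geometries, the more reliable ωB97M-V/def2-TZVP gives electronic barriers of 18.5 kcal/mol for the acetoxy member and 17.6 kcal/mol for the tert-butyl member. By those values the two barriers are too close to rank. With zero-point energy, by the same corrections as above, they become 19.2 kcal/mol for the acetoxy member and 18.7 kcal/mol for the tert-butyl member, so there the two barriers are too close to rank.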